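Start with the groups on the drawing of `O=[C:6]1[NH:2][CH2:9][C@@H:5]1O>>O=[C:6]=[NH:2].O[CH:5]=[CH2:9]`: a hydroxyl group sits on C5, and next to it in the ring C6 carries the carbonyl oxygen. A carbon-carbon bond breaks, a carbon-nitrogen bond breaks, a carbon-carbon single bond becomes a double bond and a carbon-nitrogen single bond becomes a double bond: this step and the other members of its class, steps that start from one molecule, taken from two public data sets and computed anew, share this pattern of bonds. The sorting looks at the changing bonds and at which of them share an atom, at nothing beyond in the molecule; the members hold up to 9 non-hydrogen atoms. The reactant is a four-membered lactam, with C6, N2, C9 and C5 making up the ring. C6 is the amide carbon, bonded to the carbonyl oxygen, to N2 and to C5. N2 is the amide nitrogen and bears one hydrogen. C9 is a methylene carbon between N2 and C5. C5 bears the hydroxyl group and one hydrogen, and it is the one stereocentre of the drawing. C5-C6 breaks and C9-N2 breaks, and these two bonds share no atom. C5-C9 rises to a double bond. N2-C6 rises to a double bond. The reacting atoms C5, C6, N2 and C9 form a ring of four atoms at the saddle point. The products are two separate molecules, each with new double bonds. In vinyl alcohol, `[CH2:9]=[CH:5]O`, C5 bears the hydroxyl group and one hydrogen, and C9 bears two hydrogens. In isocyanic acid, `[NH:2]=[C:6]=O`, C6 has one double bond to oxygen and one to N2, and N2 bears its hydrogen. B3LYP-D3(BJ)/def2-SVP for energies, geometries and harmonic frequencies alike, an ideal gas at 298.15 K and 1 atm; in this class one molecule passes through the saddle point, and barriers count from the minimum at the reactant end of the path. A free energy of activation holds more than the electronic barrier: the changes in zero-point energy and thermal enthalpy, and the entropy change times minus the temperature. A correction of -2.7 kcal/mol leads from this step's barrier of 50.1 kcal/mol in electronic energy to 47.4 kcal/mol in free energy. -0.1 kcal/mol is the entropy term by itself: translation and nearly all rotation of the single molecule carry through to the saddle point unchanged. Among 77 steps of this class the correction runs from -4.7 kcal/mol to -2.2 kcal/mol in four cases of five, with -3.5 kcal/mol as its median; the step told here lies inside that range. With 3.5 kcal/mol taken off, the electronic barrier met the barrier in free energy within 1.3 kcal/mol in at least four of five counted steps; the same serves for a further step of the class. Here: 50.1 kcal/mol less 3.5 kcal/mol leaves 46.6 kcal/mol, against 47.4 kcal/mol computed: 0.8 kcal/mol apart, inside the margin.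

How often such an estimate holds was counted on some computed cases of the class; for further cases it may hold less often.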